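Let us start with the left side of `CO[C:7]1=[N:1][C@H:6](COC(C)=O)[CH2:2]1>>CO[C:7](/[N:1]=[CH:6]\COC(C)=O)=[CH2:2]`. C7 carries a methoxy group, C6 carries a side chain, a methylene capped by an acetate ester, and C2 is a bare ring methylene. N1 carries no substituent at all. The ring as drawn has four atoms.

Now we read across to the right side. C2-C6 breaks. C2-C7 rises to a double bond, N1-C6 rises to a double bond, and C7-N1 drops to a single bond. As drawn, from left to right, this step is a four-electron ring opening of a 1-azetine.

The charges are IAO charges and the bond orders are of Wiberg's kind, in the IAO basis, at B3LYP-D3(BJ)/def2-SVP. That gives us three questions for the board. How long is C2-C6 at the saddle point, and how far has it gone? Where do the three neighbouring bonds stand at that moment? And as the ring bond parts, what happens to the charge on its two ends?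

We take the breaking bond alone to begin with: the optimised structures have C2-C6 at 1.56 Å at the reactant end of the path and C2-C6 at 2.22 Å at the transition state. The saddle point carries a single imaginary frequency of 574i cm-1. The breaking bond there has a C2-C6 bond order of 0.51 at the transition state, and C2-C6 has made 49% of its change in bond order. Around the ring we find a C2-C7 bond order of 1.30, an N1-C6 bond order of 1.37 and a C7-N1 bond order of 1.42. The saddle point is central, and along the path the bonds change in one stage.

Now the two ends of the breaking bond. The methylene end has a charge of -0.30 e on C2 at the reactant end of the path and a charge of -0.39 e on C2 at the transition state. The end bearing the side chain has a charge of 0.02 e on C6 at the reactant end of the path and a charge of 0.05 e on C6 at the transition state.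

How high is the pass, and where does the step end? Barriers are counted from the reactant at its lowest located minimum; unless something else is named they are given in electronic energy, in the gas phase, at ωB97M-V/def2-TZVP//B3LYP-D3(BJ)/def2-SVP. The calculation gives a barrier of 43.3 kcal/mol in electronic energy above the reactant at its lowest located minimum at ωB97M-V/def2-TZVP//B3LYP-D3(BJ)/def2-SVP in the gas phase. The step closes with a reaction energy in electronic energy between the separate, relaxed molecules of the two sides at ωB97M-V/def2-TZVP//B3LYP-D3(BJ)/def2-SVP in the gas phase that comes to 9.7 kcal/mol.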